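Which bonds does the step `CC[N+:4](=[CH2:3])[O-:2].C[C:7](CO)=[CH2:6]>>CC[N:4]1[CH2:3][C@@:7](C)(CO)[CH2:6][O:2]1` make and break, and what barrier does it have?

The step drawn here, read from left to right, is a 1,3-dipolar cycloaddition of a nitrone to an alkene.

Two bonds have to be made, C3-C7 and O2-C6, and no bond is drawn as breaking outright: C3-N4 drops to a single bond, and C7-C6 drops to a single bond. The nitrone `[CH2:3]=[N+:4]([O-:2])CC` supplies three of the reacting atoms. C3 is its methylene end, with two hydrogens, joined by the double bond to N4. N4 carries the formal positive charge and an ethyl group, and O2, singly bonded to N4, carries the formal negative charge. The alkene `[CH2:6]=[C:7](C)CO` supplies the other two reacting atoms. C6 is a terminal methylene carbon with two hydrogens. C7, the other alkene carbon, bears a methyl group and a hydroxymethyl group and has no hydrogen. The product `CC[N:4]1[CH2:3][C@@:7](C)(CO)[CH2:6][O:2]1` contains a new ring of O2, N4, C3, C7 and C6 and has no formal charges. In it C7 is a quaternary stereocentre, bearing C3, C6, the methyl group and the hydroxymethyl group, while C6 now bears O2.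

The two barriers told here count from the separated molecules; in this class two molecules meet at the saddle point; all at B3LYP-D3(BJ)/def2-SVP, geometries and harmonic frequencies too, as ideal gases at 298.15 K and 1 atm each. To reach a free energy of activation the electronic barrier is corrected for zero-point energy, for thermal enthalpy and, through minus the temperature times its change, for entropy. The electronic barrier of this step, 9.9 kcal/mol, becomes 24.4 kcal/mol in free energy: the correction amounts to +14.5 kcal/mol. +13.7 kcal/mol is the entropy term by itself: where two molecules moved and turned freely, one unit does so at the saddle point, and the rest has become vibration. 318 of this class's steps give a median correction of +14.6 kcal/mol; their middle four fifths span +13.6 kcal/mol to +15.5 kcal/mol; the step told here lies inside that range. The rule to carry over: electronic barrier plus 14.6 kcal/mol gives the barrier in free energy, within 1.0 kcal/mol for at least four in five counted steps. For this step the sum is 24.5 kcal/mol, the computed barrier 24.4 kcal/mol: a gap of 0.1 kcal/mol, inside the margin.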